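The reaction as drawn is `C[Si](C)(C)O[CH2:2][C:1][Cl:8]>>C[Si](C)(C)O/[CH:2]=[CH:1]\[Cl:8]`, and the structures show which groups sit at the reacting atoms: a chlorine, Cl8, on C1, and a trimethylsilyloxy group on the neighbouring carbon, C2. As drawn, from left to right, this step is a 1,2-shift of hydrogen in a singlet carbene.

The reactant, `C[Si](C)(C)O[CH2:2][C:1][Cl:8]`, is a chain of two carbons with the silyl ether at one end and the carbene centre at the other. C1 is that centre: as drawn it has two bonds, one to C2 and one to Cl8, and it carries no hydrogen. C2 has four single bonds: to C1, to the ether oxygen, to H2 and to a second hydrogen that bears no label. The oxygen links C2 to a silicon atom with three methyl groups, and no bond at that silicon changes. Neither structure has a ring, and neither carries a formal charge. Both heteroatoms next to the reacting carbons are therefore in place from the outset: the oxygen on the carbon that gives up H2, the chlorine on the carbon that receives it.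

One bond to hydrogen breaks and one forms, and both involve the same atom, H2. H2-C2 breaks and H2-C1 forms, which takes H2 between two directly bonded carbons. In the same step C2-C1 rises to a double bond. The product, `C[Si](C)(C)O/[CH:2]=[CH:1]\[Cl:8]`, is new in that double bond and in the hydrogen on C1: C1 now bears Cl8 and the former H2, C2 bears the oxygen and one hydrogen, and the oxygen and the chlorine are drawn cis across the double bond.

Electronic energies in the gas phase, barriers from the reactant at its lowest located minimum; both levels on geometries from B3LYP-D3(BJ)/def2-SVP. The barrier of this step: 4.1 kcal/mol at B3LYP-D3(BJ)/def2-SVP; 5.5 kcal/mol at B3LYP-D3(BJ)/def2-TZVP; the move, +1.4 kcal/mol. Of its class 117 steps are computed alike: for them that move has a median of +1.0 kcal/mol, and eight of ten lie between +0.3 kcal/mol and +1.8 kcal/mol: this step lies inside that span. A next step of this class computed alike: its barrier at B3LYP-D3(BJ)/def2-SVP plus the class's median, give or take 0.8 kcal/mol, is what to expect at B3LYP-D3(BJ)/def2-TZVP: it held in eight of ten or more of these steps. For this step too the sum came within the allowance: 5.1 kcal/mol, 0.4 kcal/mol from its barrier at B3LYP-D3(BJ)/def2-TZVP; without the median added the miss is 1.4 kcal/mol; this step is itself among the 117 steps counted.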